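`C[C:7]1(C)[O:6][CH:5]=[C:8]1C1CCCC1`

The drawn ring has four atoms: O6, C5, C8 and C7. C7 carries two methyl groups and is bonded to the ring oxygen O6. Its neighbour C8 carries a cyclopentyl group, and C5 carries one hydrogen and is bonded to both O6 and C8. The step as drawn is `C[C:7]1(C)[O:6][CH:5]=[C:8]1C1CCCC1>>C[C:7](C)=[C:8](C1CCCC1)[CH:5]=[O:6]`.

As drawn, from left to right, this step is a four-electron ring opening of a 2H-oxete.

Reading across the arrow, O6-C7 breaks. O6-C5 rises to a double bond, C8-C7 rises to a double bond, and C5-C8 drops to a single bond. That leaves an aldehyde group on C8 beside the cyclopentyl group, and the two methyl groups stay on C7.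

Anyone planning to make this ring and keep it wants two numbers. How high is the saddle point on the way to the open form? How much energy lies between reactant and product? And how far does each number depend on the level used?

Here the level is B3LYP-D3(BJ)/def2-SVP in the gas phase, energies are told in electronic energy and a barrier is measured from the reactant at its lowest located minimum, save where something else is named. The saddle point and the minima on both sides were optimised once, and those structures stay in place for everything below. The starting figure is a 26.6 kcal/mol barrier above the reactant at its lowest located minimum, in electronic energy at B3LYP-D3(BJ)/def2-SVP in the gas phase, with a reaction energy of -21.1 kcal/mol between the reactant and the product, each at its lowest located minimum, in electronic energy at B3LYP-D3(BJ)/def2-SVP in the gas phase.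

Now the single points, one level after another, each on those same structures. The first gives a 29.1 kcal/mol barrier above the reactant at its lowest located minimum, in electronic energy at PBE0-D3(BJ)/def2-TZVP//B3LYP-D3(BJ)/def2-SVP in the gas phase, alongside a reaction energy of -16.7 kcal/mol between the reactant and the product, each at its lowest located minimum, in electronic energy at PBE0-D3(BJ)/def2-TZVP//B3LYP-D3(BJ)/def2-SVP in the gas phase. In electronic energy in the gas phase, the change from B3LYP-D3(BJ)/def2-SVP to PBE0-D3(BJ)/def2-TZVP//B3LYP-D3(BJ)/def2-SVP raises the barrier, counted from the reactant at its lowest located minimum, by 2.5 kcal/mol.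

What does a different level make of the same saddle point? The next single point gives a 32.8 kcal/mol barrier above the reactant at its lowest located minimum, in electronic energy at M06-2X/def2-TZVP//B3LYP-D3(BJ)/def2-SVP in the gas phase, with a reaction energy of -17.0 kcal/mol between the reactant and the product, each at its lowest located minimum, in electronic energy at M06-2X/def2-TZVP//B3LYP-D3(BJ)/def2-SVP in the gas phase. In electronic energy in the gas phase, the change from B3LYP-D3(BJ)/def2-SVP to M06-2X/def2-TZVP//B3LYP-D3(BJ)/def2-SVP raises the barrier, counted from the reactant at its lowest located minimum, by 6.2 kcal/mol.

Two single points remain. One of them gives a 29.7 kcal/mol barrier above the reactant at its lowest located minimum, in electronic energy at ωB97X-D/6-311+G(d,p)//B3LYP-D3(BJ)/def2-SVP in the gas phase, alongside a reaction energy of -17.9 kcal/mol between the reactant and the product, each at its lowest located minimum, in electronic energy at ωB97X-D/6-311+G(d,p)//B3LYP-D3(BJ)/def2-SVP in the gas phase. In electronic energy in the gas phase, the change from B3LYP-D3(BJ)/def2-SVP to ωB97X-D/6-311+G(d,p)//B3LYP-D3(BJ)/def2-SVP raises the barrier, counted from the reactant at its lowest located minimum, by 3.1 kcal/mol.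

The other gives a 30.2 kcal/mol barrier above the reactant at its lowest located minimum, in electronic energy at ωB97M-V/def2-TZVP//B3LYP-D3(BJ)/def2-SVP in the gas phase, with a reaction energy of -16.7 kcal/mol between the reactant and the product, each at its lowest located minimum, in electronic energy at ωB97M-V/def2-TZVP//B3LYP-D3(BJ)/def2-SVP in the gas phase. In electronic energy in the gas phase, the change from B3LYP-D3(BJ)/def2-SVP to ωB97M-V/def2-TZVP//B3LYP-D3(BJ)/def2-SVP raises the barrier, counted from the reactant at its lowest located minimum, by 3.6 kcal/mol.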